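The forecaster could see two drawn structures, the list of bonds that change and the kind of energy that was asked for; it could see no length, no energy and no bond order from any calculation. The starting material is `O=[CH:8][O:2][C:6]1(C=O)C[CH2:7]1`, a three-membered carbon ring in which C6 carries both a formyl group and a formate ester, the latter attached through O2. The product is `O=CCCC(=O)C=O`, an open chain. With labels the step reads `O=C[C:6]1([O:2][CH:8]=O)C[CH2:7]1>>O=C[C:6](C[CH2:7][CH:8]=O)=[O:2]`. The formate carbon C8 leaves O2 and ends up on the ring methylene C7. In terms of bonds, C7-C8 forms, C7-C6 breaks and C8-O2 breaks. C6 keeps O2 and is drawn as a ketone carbon in the product. The four atoms C7, C6, O2 and C8 make up the ring of reacting atoms at the transition state.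

From these drawings the forecaster reasoned toward a barrier. It reasoned that so tight a cyclic array should give poor orbital overlap, so the barrier was expected to lie above those of pericyclic shifts through roomier arrays. The forecaster argued that the oxygen and the formyl group on C6 should ease the cleavage of the ring bond, and that opening the small ring should help as well. On the ring bond, the forecaster thought that C6 could spread developing positive or radical character onto its neighbours, so that C7-C6 would already be long at the saddle point. The ester bond C8-O2 was expected to be stretched only moderately. For the energy balance the forecaster assumed a release of energy from ring opening, which it thought would be partly offset by giving up the ester. The forecaster concluded that the transition state should therefore be central.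

Now to the optimised saddle point, starting with its geometry. The ring bond begins as C7-C6 at 1.51 Å at the reactant end of the path and the saddle point has C7-C6 at 1.86 Å at the transition state. On this distance, the forecast of 2.15 Å for C7-C6 was 0.29 Å too long. The ester bond is next: the calculation has C8-O2 at 1.35 Å at the reactant end of the path, and then C8-O2 at 1.81 Å at the transition state. The forecast of 1.85 Å for C8-O2 was 0.04 Å too long, which counts as a hit. The new carbon-carbon contact stands as C7-C8 at 2.10 Å, on its way to C7-C8 at 1.51 Å at the product end of the path.

How far has each bond come in electronic terms? A word on definitions: the charges are IAO charges and the bond orders are of Wiberg's kind, in the IAO basis, at B3LYP-D3(BJ)/def2-SVP. Read that way, C7-C6 has covered 56% of the way to its product bond order at the transition state, and C8-O2 has covered 63% of the way to its product bond order. For the forming bond, C7-C8 has covered 37% of the way to its product bond order. Across the set, on average the three forming and breaking bonds stand at 52% of their change in bond order. Regarding where the saddle point lies on the path, the blind forecast that the transition state would be central holds: the transition state is central.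

The motion over the top is described by a single imaginary frequency of 738i cm-1. Within that motion, of the stretching of the three forming and breaking bonds in the imaginary mode, C8-O2 makes up 50%.

That leaves the energies, and their convention has to be fixed beforehand: barriers are counted from the minimum at the reactant end of the path; unless something else is named they are given in electronic energy, in the gas phase, at ωB97M-V/def2-TZVP//B3LYP-D3(BJ)/def2-SVP. Between its two ends the step has a -3.9 kcal/mol reaction energy in electronic energy between the minima at the two ends of the path at ωB97M-V/def2-TZVP//B3LYP-D3(BJ)/def2-SVP in the gas phase. The height of the saddle point was checked with more than one functional. One of them returns a barrier in electronic energy above the minimum at the reactant end of the path at M06-2X/def2-TZVP//B3LYP-D3(BJ)/def2-SVP in the gas phase that comes to 70.4 kcal/mol. The reference functional of this account yields a barrier in electronic energy above the minimum at the reactant end of the path at ωB97M-V/def2-TZVP//B3LYP-D3(BJ)/def2-SVP in the gas phase that comes to 68.5 kcal/mol. Set against that figure, the blind forecast of 41.0 kcal/mol for the barrier in electronic energy above the minimum at the reactant end of the path at ωB97M-V/def2-TZVP//B3LYP-D3(BJ)/def2-SVP in the gas phase was 27.5 kcal/mol too low.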